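The forecaster's first look fell on this step: `C[S@:8](=[O:4])[C@:3]1(c2ccco2)CCCC[CH2:7]1>>C[S:8][OH:4].c1coc([C:3]2=[CH:7]CCCC2)c1`.

The step drawn here, read from left to right, is a sulfoxide syn elimination.

C3 bears S8, the furyl ring and two carbons of a six-membered ring, and C7 is one of those two. H7-O4 forms, H7-C7 and C3-S8 break, C7-C3 rises to a double bond, and S8-O4 drops to a single bond. The forecaster pictured O4 reaching over to H7 as C3-S8 broke.

How high should the barrier be? The forecaster argued that a fully substituted C3 would hold S8 by a long and weak bond. It reasoned that the new alkene would gain from conjugation with the furyl ring and that the cleavage should be eased. Removal of the ring hydrogen on C7 was thought to be ordinary. Taken as a whole, these effects should ease the step.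

What should the transition state look like? The forecaster reasoned that H7 would sit about midway between C7 and O4. It expected C3-S8 to be stretched and still unbroken at that point. It judged bond breaking and bond making to be about equally advanced, and it concluded that the transition state would be central.

Now the calculation, beginning with the hydrogen in transit. The path opens with an H7-C7 distance of 1.10 Å at the reactant end of the path and closes with an H7-O4 distance of 0.98 Å at the product end of the path. The optimised transition state has an H7-C7 distance of 1.28 Å at the transition state and an H7-O4 distance of 1.33 Å. The forecast of 1.35 Å for H7-O4 was 0.02 Å too long, which counts as a hit.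

What of the bond to sulfur? The path starts from a C3-S8 distance of 1.96 Å at the reactant end of the path, and the optimised structure at the saddle point has a C3-S8 distance of 2.64 Å at the transition state. The forecast of 2.35 Å for C3-S8 was 0.29 Å too short.

How high is the climb? Unless something else is named, an energy here is an enthalpy at ωB97M-V/def2-TZVP on geometries from B3LYP-D3(BJ)/def2-SVP in the gas phase and a barrier is counted from the minimum at the reactant end of the path. The calculation finds a reaction energy of 0.2 kcal/mol in enthalpy between the minima at the two ends of the path at ωB97M-V/def2-TZVP//B3LYP-D3(BJ)/def2-SVP in the gas phase. For the climb itself, the barrier in enthalpy above the minimum at the reactant end of the path in the gas phase, always with the saddle point and the minima on both sides as optimised at B3LYP-D3(BJ)/def2-SVP, comes to 11.1 kcal/mol at B3LYP-D3(BJ)/def2-SVP, 14.1 kcal/mol at B3LYP-D3(BJ)/6-31G(d), 20.6 kcal/mol at M06-2X/6-311+G(d,p), 24.5 kcal/mol at M06-2X/def2-TZVP and 26.2 kcal/mol at ωB97M-V/def2-TZVP. The blind forecast of 26.0 kcal/mol for the barrier in enthalpy above the minimum at the reactant end of the path at ωB97M-V/def2-TZVP//B3LYP-D3(BJ)/def2-SVP in the gas phase was 0.2 kcal/mol too low, which counts as a hit.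

What does a surrounding medium do to this climb? The barrier, counted from the reactant at its lowest located minimum, rises by 1.1 kcal/mol on the way from the gas phase into a conductor-like polarizable continuum model of toluene, at B3LYP-D3(BJ)/def2-SVP, in electronic energy. In the polar case, the barrier, counted from the reactant at its lowest located minimum, rises by 2.0 kcal/mol on the way from the gas phase into a conductor-like polarizable continuum model of acetonitrile, at B3LYP-D3(BJ)/def2-SVP, in electronic energy.

Which atoms move in the motion across the saddle point? The computed structure has a single imaginary frequency of 830i cm-1. Of the stretching of the three forming and breaking bonds in the imaginary mode, H7-O4 makes up 56%. Of the stretching of the three forming and breaking bonds in the imaginary mode, H7-C7 makes up 43%. Of the stretching of the three forming and breaking bonds in the imaginary mode, C3-S8 makes up 1%.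

The remaining question is the look of the transition state. By bond order is meant the Wiberg bond order in the IAO basis, by charge the IAO charge, at B3LYP-D3(BJ)/def2-SVP. The three bonds of the drawing appear as H7-C7 with a bond order of 0.52 at the transition state, H7-O4 with a bond order of 0.36 and C3-S8 with a bond order of 0.26. The bond that the drawing makes double shows C7-C3 with a bond order of 1.28.

The charges go atom by atom. S8 carries 0.98 e on S8 at the reactant end of the path and 0.56 e on S8 at the transition state. O4 carries -0.86 e on O4 at the reactant end of the path and -0.69 e on O4 at the transition state. H7 carries 0.14 e on H7 at the reactant end of the path and 0.22 e on H7 at the transition state.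

How far has each bond come? H7-O4 has made 43% of its change in bond order. H7-C7 has made 45% of its change in bond order. C3-S8 has made 65% of its change in bond order. Along the path the bonds change in one stage. The three forming and breaking bonds have made 51% of their change in bond order on average at the transition state. The blind forecast that the transition state would be central holds: this is a central transition state.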